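`C[N+:3](C)([CH2:5][CH3:2])[CH-:4][c:7]1ccccc1F`

Start with the groups around the nitrogen as drawn: N3 carries a formal plus charge and two methyl groups, and it is bonded to C4, which has a formal minus charge and the fluorinated phenyl ring, and to C5, the methylene end of an ethyl group whose methyl end is C2: `C[N+:3](C)([CH2:5][CH3:2])[CH-:4][c:7]1ccccc1F>>[CH2:2]=[CH2:5].C[N:3](C)[CH2:4][c:7]1ccccc1F`.

As drawn, from left to right, this step is an alpha',beta elimination of a free ammonium ylide over five centres, the ylide carbon taking the beta hydrogen, giving an alkene and a tertiary amine.

The left side is one molecule, the ylide, with its two opposite formal charges on the neighbouring atoms N3 and C4. C4 holds one hydrogen, and the ring attached through C7 has a fluorine on the carbon next to C7. The right side is two neutral molecules: ethene, built from C2 and C5, and the tertiary amine, which holds the fluorinated ring. On the product side H2-C4 is the new bond, and it turns C4 into a methylene carbon with two hydrogens, H2 being one of them. H2-C2 breaks, which takes H2 off the methyl end of the ethyl group. C2-C5 rises to a double bond. C5-N3 is lost as well, and the nitrogen ends with three bonds to carbon and no formal charge. C4 also ends with no formal charge.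

Each reaction energy is the difference between the separate, relaxed molecules of the two sides: what the product side has, less what the reactant side has; throughout this class one molecule becomes two; everything here is at B3LYP-D3(BJ)/def2-SVP in the gas phase, the geometries and harmonic frequencies too; 298.15 K, every species an ideal gas at 1 atm. A correction of -15.4 kcal/mol leads from this step's reaction energy of -24.8 kcal/mol in electronic energy to -40.2 kcal/mol in free energy. One molecule ends as two, so vibration has turned into free motion: the entropy term alone comes to -12.7 kcal/mol; the rest of the correction, -2.7 kcal/mol, is zero-point energy and thermal enthalpy. Across all classes, over 8,144 computed steps in which one molecule becomes two (none larger than 24 non-hydrogen atoms), the correction has a median of -15.1 kcal/mol, and four in five lie between -17.1 kcal/mol and -13.3 kcal/mol; for a step whose class is not counted, that gives: electronic reaction energy less 15.1 kcal/mol, margin 2.0 kcal/mol. That margin comes from the steps counted, most of which lose a small molecule, and does not hold for every class: many steps that split a molecule take off about 18 kcal/mol. Counting this class alone, 34 steps give a median correction of -14.8 kcal/mol, four in five between -15.4 kcal/mol and -14.6 kcal/mol; this step's own correction lies at the lower end of that range. The class's rule gives a further step's reaction energy in free energy as its electronic reaction energy less 14.8 kcal/mol, give or take 0.6 kcal/mol (how far that range reaches from its median); a margin here is on the correction alone, not on the reaction energy's own accuracy. Here the rule by the count of molecules yields -39.9 kcal/mol and the calculation -40.2 kcal/mol: a gap of 0.3 kcal/mol, inside that rule's margin of 2.0 kcal/mol. By the class's rule the estimate is -24.8 kcal/mol less 14.8 kcal/mol, or -39.6 kcal/mol: a gap of 0.6 kcal/mol to the computed -40.2 kcal/mol, inside that rule's margin of 0.6 kcal/mol; here the coarser rule comes nearer.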